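The forecaster could see the drawn structures, the bonds that change, the level and the medium. It could see no number of the calculation: no energy, no length, no bond order, no charge.

What is drawn is this: `O=[C:3]1[CH2:4][C@:7](c2ccccc2)(C2CC2)[O:9]1>>O=[C:3]=[O:9].c1ccc([C:7](C2CC2)=[CH2:4])cc1`. As drawn, from left to right, this step is a loss of carbon dioxide from a beta-lactone ([2+2] cycloreversion to an alkene).

The reactant `O=[C:3]1[CH2:4][C@:7](c2ccccc2)(C2CC2)[O:9]1` holds a four-membered ring. Its ring atoms are C3, C4, C7 and O9. C3 also bears the carbonyl oxygen, C4 is a methylene carbon, and C7 bears a phenyl group and a cyclopropyl group. C4-C3 and C7-O9 break. C4-C7 rises to a double bond, and O9-C3 rises to a double bond. The products are two separate molecules, `O=C=O` and `[CH2:4]=[C:7](c1ccccc1)C1CC1`. C7 keeps both its groups, and C4 ends up as the methylene end of the alkene.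

What should the transition state look like from these structures alone? The forecaster reasoned that a synchronous break of both bonds would be orbitally awkward. It thought that the two ring bonds would break to different extents. It expected C7-O9 to run ahead, because the phenyl and cyclopropyl groups on C7 should stabilize the positive charge that would grow as the oxygen pulled away with the electron pair. The forecaster thought that the carboxylate-like fragment would absorb the matching negative charge. It pictured a transition state with considerable zwitterionic character.

What should that mean for the lengths and for the place on the path? The forecaster judged that the stabilized carbon could tolerate a nearly broken C7-O9 bond, and that C4-C3 would stretch to a lesser degree. It expected C4-C3 to weaken as the carbonyl carbon straightened toward its linear product. Both bonds should be partly broken and the charge separation should still be developing, so the transition state would sit in the middle of the path.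

And the barrier? The forecaster argued that this charge separation would bring the barrier below that of a bare lactone. It concluded with a single figure for the barrier.

How long is the carbon-carbon ring bond that breaks? The calculation has a C4-C3 distance of 1.52 Å at the reactant end of the path and then a C4-C3 distance of 1.69 Å at the transition state. The forecast of 1.95 Å for C4-C3 was 0.26 Å too long.

What of the carbon-oxygen ring bond that breaks? The optimised structures carry a C7-O9 distance of 1.48 Å at the reactant end of the path and then a C7-O9 distance of 2.28 Å at the transition state. The forecast of 2.25 Å for C7-O9 was 0.03 Å too short, which counts as a hit.

Where on the path does the saddle point stand? The charges are IAO charges and the bond orders are of Wiberg's kind, in the IAO basis, at B3LYP-D3(BJ)/def2-SVP. The two breaking bonds show a C4-C3 bond order of 0.68 at the transition state and a C7-O9 bond order of 0.13. The other two ring bonds show a C4-C7 bond order of 1.16 and an O9-C3 bond order of 1.48. C4-C3 has made 28% of its change in bond order, and C7-O9 has made 85% of its change in bond order. On average the two breaking bonds stand at 56% of their change in bond order, alongside a synchronicity of 0.49 at the transition state. The blind forecast that the transition state would be central holds: the saddle point is central.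

In what sequence do the bonds change? Along the path the bonds change in one stage, and along the path C7-O9 changes before C4-C3.

How does the charge sit on the four ring atoms? The ring oxygen comes with a charge of -0.37 e on O9 at the reactant end of the path and a charge of -0.56 e on O9 at the transition state. For the carbon with the phenyl group, the calculation assigns a charge of 0.23 e on C7 at the reactant end of the path and a charge of 0.23 e on C7 at the transition state. The carbonyl carbon has a charge of 0.53 e on C3 at the reactant end of the path and a charge of 0.55 e on C3 at the transition state. The methylene carbon has a charge of -0.33 e on C4 at the reactant end of the path and a charge of -0.36 e on C4 at the transition state.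

How high is the climb, and what lies beyond it? Barriers are counted from the minimum at the reactant end of the path; unless something else is named they are given in enthalpy, in the gas phase, at ωB97M-V/def2-TZVP//B3LYP-D3(BJ)/def2-SVP. Across the step the calculation reaches a -10.6 kcal/mol reaction energy in enthalpy between the minima at the two ends of the path at ωB97M-V/def2-TZVP//B3LYP-D3(BJ)/def2-SVP in the gas phase. For the climb itself it arrives at a 32.4 kcal/mol barrier in enthalpy above the minimum at the reactant end of the path at ωB97M-V/def2-TZVP//B3LYP-D3(BJ)/def2-SVP in the gas phase. The blind forecast of 34.0 kcal/mol for the barrier in enthalpy above the minimum at the reactant end of the path at ωB97M-V/def2-TZVP//B3LYP-D3(BJ)/def2-SVP in the gas phase was 1.6 kcal/mol too high, which counts as a hit.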